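Take the bonds first, and keep the drawing in front of you: `C[C:3](C)=[O+:5][O-:2].COCC[SH:4]>>COCC[S:4][C:3](C)(C)[O:5][OH:2]`. C3-S4 and O2-H4 have to form, and S4-H4 has to break. On the way, C3-O5 drops to a single bond. As drawn, from left to right, this step is an addition of the S-H bond of a single thiol molecule across a carbonyl oxide, computed in the gas phase. Partner A is `C[C:3](C)=[O+:5][O-:2]`, which bears O2, C3 and O5, and partner B is `COCC[SH:4]`, which bears S4 and H4.

What sits on the reacting atoms? C3 carries two methyl groups and is double-bonded to O5, which has a positive formal charge. O5 is bonded to O2, which has a negative one. S4 carries H4 and a methoxyethyl chain. So H4 has to cross from S4 to O2, and S4 has to bind to C3. What you want to know now is this: do the bonds change in separate stages, how far has each one come at the saddle point, and which partner gives electrons?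

Go to the saddle point, a structure with a single imaginary frequency of 390i cm-1. There you find 2.65 Å for C3-S4 and 1.52 Å for O2-H4 and 1.47 Å for S4-H4 at the transition state. For the bond that breaks, the starting value is S4-H4 at 1.37 Å at the reactant end of the path. To put a figure on progress, note that by bond order is meant the Wiberg bond order in the IAO basis, by charge the IAO charge, at B3LYP-D3(BJ)/def2-SVP. How far has each bond come? C3-S4 has covered 26% of the way to its product bond order at the transition state, O2-H4 has covered 25% of the way to its product bond order, and S4-H4 has covered 23% of the way to its product bond order. Where does that place the structure on the path? On average the three forming and breaking bonds stand at 25% of their change in bond order, and the saddle point is early. Are there separate stages? Along the path the bonds change in one stage, and along the path O2-H4 and S4-H4 change together.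

Now the electrons. Which way does the charge go? The calculation places a net charge of 0.02 e on partner B at the transition state. And the frontier orbitals? The gap from the HOMO of partner A to the LUMO of partner B at B3LYP-D3(BJ)/def2-SVP, 6.6 eV, is larger than the gap from the HOMO of partner B to the LUMO of partner A at B3LYP-D3(BJ)/def2-SVP, 4.8 eV.

Before any barrier, you need the ground rules for energies: unless something else is named, an energy here is an electronic energy at PBE0-D3(BJ)/def2-TZVP on geometries from B3LYP-D3(BJ)/def2-SVP in the gas phase and a barrier is counted from the separated molecules. What does it cost to bend each partner into shape? The electronic distortion energy of partner A at B3LYP-D3(BJ)/def2-SVP in the gas phase, 10.1 kcal/mol, is larger than that of partner B, 6.3 kcal/mol. Set against that cost, the calculation has an electronic interaction energy of -23.2 kcal/mol between the two distorted partners at the transition state at B3LYP-D3(BJ)/def2-SVP in the gas phase.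

So how high is the barrier? The saddle point comes with a -3.1 kcal/mol barrier in electronic energy above the separated molecules at PBE0-D3(BJ)/def2-TZVP//B3LYP-D3(BJ)/def2-SVP in the gas phase. Beside it, you have a 3.3 kcal/mol barrier in electronic energy above the complex of the two partners at PBE0-D3(BJ)/def2-TZVP//B3LYP-D3(BJ)/def2-SVP in the gas phase. Counted from the separated molecules this barrier is negative: the two first bind to a complex 6.4 kcal/mol below them, and the saddle point still lies below where they started. And where does the step end? It ends at `COCCSC(C)(C)OO`, with a reaction energy of -41.9 kcal/mol in electronic energy between the separate, relaxed molecules of the two sides at PBE0-D3(BJ)/def2-TZVP//B3LYP-D3(BJ)/def2-SVP in the gas phase.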